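On first sight of `C[C:9](=O)[O:1]/[CH:7]=[C:3](/C1OCCO1)[C:5](C)=[O:4]>>C[C:9](=O)[O:4]/[C:5](C)=[C:3](/C1OCCO1)[CH:7]=[O:1]` the forecaster pictured a single cyclic array of atoms.

The step drawn here, read from left to right, is a 1,5-shift of an acyl group between the two oxygens of an enol ester of a 1,3-dicarbonyl compound.

What do the structures show? In the reactant O1 joins the acetyl carbon C9 to C7. C7 is double-bonded to C3, and C3 bears the dioxolane ring and C5. C5 carries a methyl group and is double-bonded to O4. In the product C9 sits on O4, and C7 is a formyl carbon double-bonded to O1. O4-C9 forms and O1-C9 breaks. In the same step C7-O1 rises to a double bond, C3-C7 drops to a single bond, C5-C3 rises to a double bond and O4-C5 drops to a single bond.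

What should the transition state look like? The forecaster pictured O4, C5, C3, C7, O1 and C9 as the array. It reasoned that C9 would pass through a roughly tetrahedral arrangement with both oxygens partly bonded. It thought that the dioxolane ring on C3 would not interfere with the array. The methyl group on C5 was thought to make O4 a somewhat better donor toward C9 than O1 would be in reverse. The forecaster argued that the alkene of the product would be more substituted. It concluded that the two sides should be of similar stability. The forecaster inferred that the transition state should sit near the middle.

How long should the two bonds at C9 be there? The forecaster expected both O1-C9 and O4-C9 to be stretched. It expected O1-C9 to be slightly shorter, with C9 still leaning toward its origin.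

How high should the climb be? The forecaster reasoned that the shift would demand distortion of C9 toward tetrahedral geometry and loss of carbonyl conjugation. It judged the barrier from that cost and from analogous oxygen-to-oxygen shifts.

Now the height of the climb in the calculation. Unless something else is named, an energy here is an electronic energy at ωB97M-V/def2-TZVP on geometries from B3LYP-D3(BJ)/def2-SVP in the gas phase, and a barrier is counted from the reactant at its lowest located minimum. Keeping the structures of the saddle point and of the minima on both sides as B3LYP-D3(BJ)/def2-SVP gave them, the barrier in electronic energy above the reactant at its lowest located minimum in the gas phase is 13.0 kcal/mol at B3LYP-D3(BJ)/def2-SVP, 12.4 kcal/mol at B3LYP-D3(BJ)/6-31G(d), 15.4 kcal/mol at ωB97X-D/6-311+G(d,p), 15.7 kcal/mol at ωB97X-D/def2-TZVP and 15.3 kcal/mol at ωB97M-V/def2-TZVP. The blind forecast of 30.0 kcal/mol for the barrier in electronic energy above the reactant at its lowest located minimum at ωB97M-V/def2-TZVP//B3LYP-D3(BJ)/def2-SVP in the gas phase was 14.7 kcal/mol too high.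

What separates the two sides of the step? The calculation sets between them a 2.8 kcal/mol reaction energy in electronic energy between the separate, relaxed molecules of the two sides at ωB97M-V/def2-TZVP//B3LYP-D3(BJ)/def2-SVP in the gas phase.

What does a surrounding continuum do to the climb? Going from the gas phase to the SMD (solvation model based on density) continuum model of acetonitrile at B3LYP-D3(BJ)/def2-SVP, in electronic energy, moves the barrier, counted from the reactant at its lowest located minimum, by 0.3 kcal/mol, which counts as about the same. Going from the gas phase to the SMD (solvation model based on density) continuum model of toluene at B3LYP-D3(BJ)/def2-SVP, in electronic energy, moves the barrier, counted from the reactant at its lowest located minimum, by 0.3 kcal/mol, which counts as about the same.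

How stretched are the two bonds at C9? For the forming bond the optimised structures give an O4-C9 distance of 1.38 Å at the product end of the path and an O4-C9 distance of 1.72 Å at the transition state. The forecast of 2.00 Å for O4-C9 was 0.28 Å too long. For the breaking bond they give an O1-C9 distance of 1.39 Å at the reactant end of the path and an O1-C9 distance of 1.76 Å at the transition state. The forecast of 1.95 Å for O1-C9 was 0.19 Å too long. O1-C9 at the transition state, 1.76 Å, is longer than O4-C9, 1.72 Å.

How does the electron count look along the array? The bond orders are of Wiberg's kind, in the IAO basis and the charges are IAO charges, at B3LYP-D3(BJ)/def2-SVP. For the oxygen that receives C9 the calculation shows -0.42 e on O4 at the reactant end of the path and -0.37 e on O4 at the transition state. For the oxygen that gives it up the computed values are -0.32 e on O1 at the reactant end of the path and -0.38 e on O1 at the transition state. The acyl carbon itself has 0.55 e on C9 at the reactant end of the path and 0.55 e on C9 at the transition state.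

Where does the saddle point stand between the two sides? The shared carbon C9 holds a bond order of 0.49 for O4-C9 and a bond order of 0.45 for O1-C9. Along the carbon chain stand a bond order of 1.30 for C5-C3 and a bond order of 1.37 for C3-C7. The two carbonyl positions have a bond order of 1.44 for C7-O1 and a bond order of 1.41 for O4-C5. Along the path the bonds change in one stage. O4-C9 has made 49% of its change in bond order at the transition state, and O1-C9 has made 54% of its change in bond order. On average the two forming and breaking bonds stand at 52% of their change in bond order. The blind forecast that the transition state would be central holds: the saddle point is central.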